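Question: trace the step `COC(=O)[C@@:9]12C[C@@H]([N+](=O)[O-])[C@@H:6]([CH:7]=[CH:3]1)[O:1][C:8]2=O>>COC(=O)[C:9]1=[CH:3][CH:7]=[CH:6][C@H]([N+](=O)[O-])C1.O=[C:8]=[O:1]` along its reaction path, from the reactant end to the product end, and state where the transition state lies and how the breaking bonds are timed.

At the reactant end of the path stands the bicycle `COC(=O)[C@@:9]12C[C@@H]([N+](=O)[O-])[C@@H:6]([CH:7]=[CH:3]1)[O:1][C:8]2=O`, with every bond as drawn there. Its bridgehead atoms are C9 and C6, and three bridges of two atoms each join them. One bridge is C3 and C7, joined by the ring double bond. A second is O1 and C8, where C8 also carries a carbonyl oxygen. The third is a methylene carbon on C9 and, next to C6, the carbon that bears the nitro group. C9 also bears the ester group, and so it has four carbon neighbours: C3, C8, the methylene carbon and the ester carbon.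

Reading across the arrow, two bonds break, C9-C8 and C6-O1, and these are the two bonds that tie the bridge of O1 and C8 to the bridgeheads. That bridge leaves as `O=[C:8]=[O:1]`, in which O1-C8 rises to a double bond. The other product is `COC(=O)[C:9]1=[CH:3][CH:7]=[CH:6][C@H]([N+](=O)[O-])C1`, a six-membered ring that keeps the ester group and the nitro group. In it C9-C3 and C7-C6 rise to double bonds, and C3-C7 drops to a single bond. The step drawn here, read from left to right, is a retro-Diels-Alder loss of carbon dioxide from the bicyclic adduct of a 2-pyrone and an alkene.

For the numbers that come next, energies are given in electronic energy at B3LYP-D3(BJ)/def2-SVP in the gas phase, unless something else is named, and a barrier is counted from the minimum at the reactant end of the path. For the two breaking bonds, by bond order is meant the Wiberg bond order in the IAO basis, by charge the IAO charge.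

Look at C9-C8 and C6-O1: 3% into the stretch of the path in which the bonds change, the electronic energy at B3LYP-D3(BJ)/def2-SVP in the gas phase stands at 8.4 kcal/mol above the minimum at the reactant end of the path; C9-C8 is 1.55 Å long (bond order 0.88), C6-O1 is 1.62 Å long (0.81).

Where does the transition state lie? The transition state lies at 49% of the stretch of the path in which the bonds change. The climb to this saddle point comes out as a 29.5 kcal/mol barrier in electronic energy above the minimum at the reactant end of the path at B3LYP-D3(BJ)/def2-SVP in the gas phase. Right beside it stands a 37.0 kcal/mol barrier in electronic energy above the minimum at the reactant end of the path at ωB97M-V/def2-TZVP//B3LYP-D3(BJ)/def2-SVP in the gas phase.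

How far have the bond changes come at that saddle point? Judged by how far the bond changes have come at the transition state, 53% on average (under 40% early, over 60% late), the transition state is central; the per cent of the stretch says where it lies on the way, which is another measure.

Do the two bonds break together or one after the other? Along the path C6-O1 changes before C9-C8. C6-O1 reaches half of its change at 39% of the stretch of the path in which the bonds change, and C9-C8 reaches half of its change at 55% of that stretch. Along the path the bonds change in one stage.

Look again at C9-C8 and C6-O1: 73% into the stretch of the path in which the bonds change, the electronic energy at B3LYP-D3(BJ)/def2-SVP in the gas phase stands at 21.4 kcal/mol above the minimum at the reactant end of the path; C9-C8 is 2.11 Å long (bond order 0.23), C6-O1 is 2.25 Å long (0.10).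

The point at 73% of that stretch is not the path's end: its energy stands 37.3 kcal/mol above the minimum at the product end of the path. The step shows a reaction energy of -15.9 kcal/mol in electronic energy between the minima at the two ends of the path at B3LYP-D3(BJ)/def2-SVP in the gas phase.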